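Student: What does this molecule do when its ring closes, and how much does the barrier depend on the kind of calculation behind it?

Tutor: Start with the groups on the reacting atoms, in the reaction as drawn: `Cc1ccc(/[C:2](=[CH:3]/[CH:1]=[CH2:8])[CH:9]=[CH2:7])cc1>>Cc1ccc([C:2]2=[CH:9][CH2:7][CH2:8][CH:1]=[CH:3]2)cc1`. The step drawn here, read from left to right, is a 6 pi electrocyclic ring closure. The reactant `[CH2:8]=[CH:1]/[CH:3]=[C:2](\[CH:9]=[CH2:7])c1ccc(C)cc1` holds an open chain of six carbons, running C8, C1, C3, C2, C9, C7, with three double bonds in it: C8-C1, C3-C2 and C9-C7. The two ends of the chain, C8 and C7, are methylene carbons with two hydrogens each and no substituent. C1, C3 and C9 bear one hydrogen each. The one substituent on the chain is a para-methylphenyl group, and it stands on C2, an atom of the middle double bond, with C3 and C9 as its neighbours along the chain. The methyl group sits on the far side of that aromatic ring from C2, and none of the ring's bonds belongs to the bonds that change. Across the C3-C2 double bond, C1 and C9 are drawn cis, and the para-methylphenyl group is drawn trans to C1.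

Now the bonds. The two chain ends join: C8-C7 forms, a new single bond, and no bond breaks. C8-C1 drops to a single bond, C3-C2 drops to a single bond, and C9-C7 drops to a single bond. C1-C3 rises to a double bond, and C2-C9 rises to a double bond. The product `Cc1ccc([C:2]2=[CH:9][CH2:7][CH2:8][CH:1]=[CH:3]2)cc1` has a new six-membered ring of carbon with two double bonds in it, and two neighbouring methylene groups, C7 and C8, now lie inside that ring. C2 bears the para-methylphenyl group as a ring substituent.

Counted from the reactant at its lowest located minimum: electronic energies, gas phase, geometries from B3LYP-D3(BJ)/def2-SVP throughout. Between B3LYP/def2-SVP and B3LYP-D3(BJ)/def2-SVP this step's barrier moves by -1.2 kcal/mol: from 28.0 kcal/mol to 26.8 kcal/mol. Its class, 171 steps computed alike, has a median of -1.5 kcal/mol for that change, with eight of ten from -3.3 kcal/mol to -1.0 kcal/mol: this step lies inside that span. The barrier at B3LYP/def2-SVP with the class's median added came within 1.8 kcal/mol of the barrier at B3LYP-D3(BJ)/def2-SVP in eight of ten or more of these steps: allow for as much on a next step of the class. For this step too the sum came within the allowance: 26.5 kcal/mol, 0.3 kcal/mol from its barrier at B3LYP-D3(BJ)/def2-SVP; without the median added the miss is 1.2 kcal/mol; this step is itself among the 171 steps counted.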